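Read the drawing group by group, starting at the sulfur. The reaction is `C[S@@:2](=[O:5])[CH:8]1CC(CC#N)(CC#N)[CH2:7]1>>C[S:2][OH:5].N#CCC1(CC#N)C[CH:8]=[CH:7]1`. The carbon ring has four members. S2 sits on the ring carbon C8, and S2 also carries a methyl group and the oxygen O5. The next ring carbon, C7, is a methylene, and H7 is one of its two hydrogens. The other ring neighbour of C7 is a quaternary carbon that holds two side chains, each a methylene with a cyano group at its end. A plain ring methylene links that quaternary carbon back to C8. The step drawn here, read from left to right, is a sulfoxide syn elimination.

Now compare the two sides. On the right, one molecule keeps the methyl group on S2, with O5 on S2 and the former H7 on O5. The other keeps the ring and both cyano side chains, and there C8 and C7 are joined by a double bond. Matching atom to atom, H7-O5 forms. H7-C7 and C8-S2 break. C7-C8 rises to a double bond, and S2-O5 drops to a single bond. So H7 passes from C7 to O5, and S2 comes away from C8. The drawing leaves open the place of the transition state on the path, its height, and the order of the bond changes.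

For the energies that come, energies are given in electronic energy at B3LYP-D3(BJ)/def2-SVP in the gas phase and a barrier is counted from the minimum at the reactant end of the path, unless something else is named. For the bonds, the charges are IAO charges and the bond orders are of Wiberg's kind, in the IAO basis.

Where does the transition state lie? The transition state is reached at 48% of the stretch of the path in which the bonds change. Look there at H7 and at S2 on C8: 48% of the way along the stretch of the path in which the bonds change, the electronic energy at B3LYP-D3(BJ)/def2-SVP in the gas phase lies 28.5 kcal/mol above the minimum at the reactant end of the path; H7-O5 measures 1.22 Å (bond order 0.46), H7-C7 measures 1.39 Å (0.42), C8-S2 measures 2.39 Å (0.41). How high is that saddle point? The climb to it is a 28.5 kcal/mol barrier in electronic energy above the minimum at the reactant end of the path at B3LYP-D3(BJ)/def2-SVP in the gas phase. Beside that stands a 40.1 kcal/mol barrier in electronic energy above the minimum at the reactant end of the path at ωB97M-V/def2-TZVP//B3LYP-D3(BJ)/def2-SVP in the gas phase.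

The path runs in one stage. How do the two bonds to H7 run against each other along the path? Along the path H7-C7 and H7-O5 change together. Which of the two has come further at the transition state? H7-C7 and H7-O5 are about equally far along at the transition state. Where does each of the three drawn bonds pass the midpoint of its change? H7-O5 has made half of its change by 47% of the stretch of the path in which the bonds change; H7-C7 has made half of its change by 46% of that stretch; C8-S2 has made half of its change by 47% of that stretch. By bond order, where does the transition state stand between the two sides of the reaction? The three forming and breaking bonds have made 55% of their change in bond order at the transition state, on average: by that measure (under 40% early, over 60% late) it is central; where it lies on the way, in per cent of the stretch, is another measure.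

Next, look at O5, C7 and S2 again: 73% of the way along the stretch of the path in which the bonds change, the electronic energy at B3LYP-D3(BJ)/def2-SVP in the gas phase lies 20.4 kcal/mol above the minimum at the reactant end of the path; H7-O5 measures 1.00 Å (bond order 0.76), H7-C7 measures 1.80 Å (0.10), C8-S2 measures 2.60 Å (0.15). From the point at 73% of that stretch the energy has 8.0 kcal/mol yet to fall to the minimum at the product end of the path. The step has a reaction energy that comes to 12.4 kcal/mol in electronic energy between the minima at the two ends of the path at B3LYP-D3(BJ)/def2-SVP in the gas phase. The def2-SVP basis is too small for the bonds of oxidised sulfur. This step's reaction energy is better taken from ωB97M-V/def2-TZVP, which on the same geometries gives +21.3 kcal/mol.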